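For the step `CC(=O)O[C@@H:6]1[C:9](=O)[CH:3]=[C:8]1Cl>>CC(=O)O/[CH:6]=[C:8](\Cl)[CH:3]=[C:9]=O`, how high is the barrier, how long is the breaking bond at the transition state, and where on the path does that state lie?

The forecaster thought that a four-membered ring would open here. The step drawn here, read from left to right, is an electrocyclic ring opening of a cyclobutenone to a vinylketene. The ring of the reactant holds C6, C9, C3 and C8. C6 carries the acetoxy group, C8 carries the chlorine, C9 is the carbonyl carbon, and C3 and C8 share the ring double bond. Across the arrow, C9-C6 breaks, C8-C6 rises to a double bond, C3-C8 drops to a single bond and C9-C3 rises to a double bond.

The forecaster reasoned that opening the small ring would release energy and that the emerging ketene would gain conjugation with the new double bond. It reasoned that the oxygen of the acetoxy group would act as a donor and would ease the partial positive character developing at C6 while C9-C6 stretched. The forecaster thought that the acetoxy group would help further by rotating outward. The chlorine on C8 was thought to give the product a mild stabilisation. The forecaster concluded that the barrier would lie below that of the unsubstituted parent ring. The forecaster reasoned that the ketene would be a high-energy end point, so the transition state should lie roughly midway. The breaking bond should be stretched well beyond a normal single bond and should still be partly intact.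

The height of the climb is the next question, and for it barriers are counted from the reactant at its lowest located minimum; unless something else is named they are given in electronic energy, in the gas phase, at B3LYP-D3(BJ)/def2-TZVP//B3LYP-D3(BJ)/def2-SVP. The calculation gives a barrier of 19.1 kcal/mol in electronic energy above the reactant at its lowest located minimum at B3LYP-D3(BJ)/def2-TZVP//B3LYP-D3(BJ)/def2-SVP in the gas phase. The blind forecast of 26.0 kcal/mol for the barrier in electronic energy above the reactant at its lowest located minimum at B3LYP-D3(BJ)/def2-TZVP//B3LYP-D3(BJ)/def2-SVP in the gas phase came out 6.9 kcal/mol too high. Between the two sides of the arrow stands a reaction energy of -5.8 kcal/mol in electronic energy between the separate, relaxed molecules of the two sides at B3LYP-D3(BJ)/def2-TZVP//B3LYP-D3(BJ)/def2-SVP in the gas phase. The path has a single stage.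

The breaking bond comes next. The path sets out from C9-C6 measuring 1.57 Å at the reactant end of the path. The optimised saddle point has C9-C6 measuring 2.10 Å at the transition state. The forecast of 2.10 Å for C9-C6 came out exactly right, which counts as a hit.

What remains is the position of the transition state on the path, and for the state of the bonds the bond orders are of Wiberg's kind, in the IAO basis and the charges are IAO charges, at B3LYP-D3(BJ)/def2-SVP. The bond that breaks appears as C9-C6 with a bond order of 0.40 at the transition state, and C9-C6 has covered 57% of the way to its product bond order. The other three ring bonds appear as C9-C3 with a bond order of 1.32, C8-C6 with a bond order of 1.28 and C3-C8 with a bond order of 1.39. The blind forecast that the transition state would be central holds: the saddle point is central.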